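`COC[CH:8]=[CH2:3].N#Cc1cccc([C:6](=[O:10])[O:9][OH:2])c1`

C3-O2, C8-O2 and H2-O10 form and O2-H2 and O2-O9 break in this step: `COC[CH:8]=[CH2:3].N#Cc1cccc([C:6](=[O:10])[O:9][OH:2])c1>>COC[C@@H:8]1[CH2:3][O:2]1.N#Cc1cccc([C:6]([OH:10])=[O:9])c1`. As drawn, from left to right, this step is an epoxidation of an alkene by a peracid (the Prilezhaev reaction). The alkene, `COC[CH:8]=[CH2:3]`, is allyl methyl ether: C3 is a methylene end with two hydrogens, double-bonded to C8, and C8 carries one hydrogen and a methylene group that leads through an ether oxygen to a methyl group. The peracid, `N#Cc1cccc([C:6](=[O:10])[O:9][OH:2])c1`, is meta-cyanoperbenzoic acid: a benzene ring with the cyano group and the peracid group meta to each other. C6 stands on that ring, with O10 double-bonded to it and O9 single-bonded to it; O9 leads on to O2, and O2 carries H2. O2 is the atom that passes from the peracid to the alkene. On the product side, `COC[C@@H:8]1[CH2:3][O:2]1` is the epoxide: O2 bridges C3 and C8 in a three-membered ring, and C3-C8 drops to a single bond. The drawing gives C8 one definite configuration as a stereocentre. The other product, `N#Cc1cccc([C:6]([OH:10])=[O:9])c1`, is meta-cyanobenzoic acid. H2 passes from O2 to O10, which becomes the hydroxyl oxygen of the acid. C6-O10 drops to a single bond, and O9-C6 rises to a double bond. The energies are electronic, in the gas phase; both levels are run on one set of geometries, from B3LYP-D3(BJ)/def2-SVP; reaction energies are differences between the separate, relaxed molecules of the two sides. The reaction energy of this step is -55.0 kcal/mol at M06-2X/def2-TZVP, -51.4 kcal/mol at ωB97M-V/def2-TZVP: the reaction energy shifts by +3.6 kcal/mol. Among the 503 steps counted for this class, the shift has a median of +3.1 kcal/mol, eight of ten from +2.5 kcal/mol to +3.8 kcal/mol; among those counted, this step lies inside that span. Given a further step of the class, its reaction energy at M06-2X/def2-TZVP plus 3.1 kcal/mol stands for the one at ωB97M-V/def2-TZVP, usually to within 0.7 kcal/mol, that span's farthest reach from its median; the margin tells how well the one level can stand in for the other in this class, not how accurate either is. This step by the rule: -55.0 kcal/mol plus 3.1 kcal/mol comes to -51.9 kcal/mol; the calculation at ωB97M-V/def2-TZVP has -51.4 kcal/mol, a gap of 0.5 kcal/mol, inside the margin.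

How often such an estimate holds was counted on some computed cases of the class; for further cases it may hold less often.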